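The forecaster reasoned that everything should start from the six-membered ring on the left of the arrow. Let us put the whole change on the board: `CO[C:4]1=[C:7](C)[CH2:6][C:3](=O)[O:8][CH2:9]1>>CO[C:4]([C:7](C)=[CH2:6])=[CH2:9].O=[C:3]=[O:8]`. As drawn, from left to right, this step is a retro-hetero-Diels-Alder loss of carbon dioxide from a 3,6-dihydro-2-pyranone to a diene.

We walk round the ring as drawn. C4 carries the methoxy group and is doubly bonded to C7, and C7 carries the methyl group. From C7 we go to the methylene C6, then to the carbonyl carbon C3, then to the ring oxygen O8, then to the second methylene C9. C9 is bonded to C4, and that completes the ring. On the right of the arrow, C3 and O8 have left as carbon dioxide, and the carbonyl oxygen on C3 has gone with them. The four carbons C6, C7, C4 and C9 remain as an open chain with two double bonds, the methyl group on one inner carbon and the methoxy group on the other. The drawing tells us what has to change. C6-C3 breaks, and C9-O8 breaks. C6-C7 rises to a double bond, C4-C9 rises to a double bond, and O8-C3 rises to a double bond. C7-C4 drops to a single bond.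

Now we follow the forecaster's reasoning on the two breaking bonds. The forecaster pictured the methoxy group on C4 as a strong donor beside C9. It reasoned that stretching C9-O8 would build positive character on C9. It expected the alkene and the methoxy oxygen to stabilise that character, but was probably mistaken about the oxygen, which sits on the middle carbon of the allyl unit and cannot donate to C9 by resonance. It argued that the departing oxygen would carry the negative charge. The forecaster judged the carbon-oxygen bond to be weaker and more polarizable than the carbon-carbon bond. So C9-O8 should be the longer of the two at the saddle point, and C6-C3 should stay somewhat shorter.

For the barrier the forecaster reasoned that a strong carbon-carbon bond beside the carbonyl would have to break. It expected only a small gain in conjugation, and it thought the methoxy group should bring the barrier down somewhat. The forecaster concluded that the saddle point should sit centrally on the path. Both bonds would be stretched by comparable amounts, and the overall energy change should be mildly favourable.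

We now leave the reasoning and take up the calculation, one item at a time. We begin with the energy, and the convention goes on the board before any number. The level is ωB97M-V/def2-TZVP//B3LYP-D3(BJ)/def2-SVP in the gas phase and the energies are given in electronic energy, unless something else is named; a barrier is counted from the minimum at the reactant end of the path. From the calculation the climb comes out as a barrier of 43.6 kcal/mol in electronic energy above the minimum at the reactant end of the path at ωB97M-V/def2-TZVP//B3LYP-D3(BJ)/def2-SVP in the gas phase. The blind forecast of 33.0 kcal/mol for the barrier in electronic energy above the minimum at the reactant end of the path at ωB97M-V/def2-TZVP//B3LYP-D3(BJ)/def2-SVP in the gas phase was 10.6 kcal/mol too low. Next comes a -4.7 kcal/mol reaction energy in electronic energy between the minima at the two ends of the path at ωB97M-V/def2-TZVP//B3LYP-D3(BJ)/def2-SVP in the gas phase.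

We go back to the ring and mark the two breaking bonds: the carbon-carbon bond from the methylene to the carbonyl carbon, and the carbon-oxygen bond from the ring oxygen to the second methylene. For the carbon-carbon bond we compare C6-C3 measuring 1.52 Å at the reactant end of the path with C6-C3 measuring 1.71 Å at the transition state. The forecast of 2.05 Å for C6-C3 was 0.34 Å too long. On the oxygen side of the ring we set C9-O8 measuring 1.42 Å at the reactant end of the path beside C9-O8 measuring 2.17 Å at the transition state. The forecast of 2.20 Å for C9-O8 was 0.03 Å too long, which counts as a hit. The two bonds are stretched less evenly than the forecaster expected, with C9-O8 lengthened much more than C6-C3.

To go on from lengths to the bonds as a whole, we need one definition. By bond order is meant the Wiberg bond order in the IAO basis, by charge the IAO charge, at B3LYP-D3(BJ)/def2-SVP. We begin again with the pair that breaks. The bond order of C9-O8 at the transition state, 0.30, is smaller than that of C6-C3, 0.69. Around the rest of the ring we write down C6-C7 with a bond order of 1.23 at the transition state, C4-C9 with a bond order of 1.43 and O8-C3 with a bond order of 1.47. The old ring double bond appears as C7-C4 with a bond order of 1.33.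

How far has each breaking bond come? C6-C3 stands at 29% of its change in bond order, and C9-O8 stands at 68% of its change in bond order. At the transition state, C6-C3 is less advanced than C9-O8. As to the timing, along the path C9-O8 changes before C6-C3, and the path has a single stage. The two breaking bonds have made 49% of their change in bond order on average at the transition state. The blind forecast that the transition state would be central holds: the saddle point is central.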